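`C[NH:7][C:4]1=CC1.O=[C:9]=[O:3]`

Two bonds have to be made and one broken. C9-N7 forms, C4-O3 forms, and N7-C4 breaks. The starting molecules are `C[NH:7][C:4]1=CC1`, in which the methylamino nitrogen N7 sits on carbon C4 of a three-membered ring, and `O=[C:9]=[O:3]`. The product is `C[NH:7][C:9](=O)[O:3][C:4]1=CC1`.

What does that amount to in the drawn structures? C9 and O3 come to stand between N7 and C4. In the product N7 is bonded to C9, and O3 links C9 to C4. C9-O3, drawn double in the reactant, drops to a single bond. The other oxygen on C9 stays doubly bonded, and the three-membered carbon ring is drawn the same on both sides.

Which atoms meet at the saddle point? N7, C9, O3 and C4 are the four reacting atoms, and at the transition state they form a ring of four atoms.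

Where do the geometries come from? The saddle point and the minima on both sides of it were optimised at B3LYP-D3(BJ)/def2-SVP in the gas phase. Every other level named below is a single point on those geometries.

How are the energies counted? Throughout, barriers are counted from the separated molecules; unless something else is named they are given in electronic energy, in the gas phase, at B3LYP-D3(BJ)/def2-SVP.

How high is the barrier at the geometry's own level? The calculation finds a barrier in electronic energy above the separated molecules at B3LYP-D3(BJ)/def2-SVP in the gas phase that comes to 57.4 kcal/mol.

What do the three other levels give for the same step? Next stands a barrier in electronic energy above the separated molecules at B3LYP/def2-SVP//B3LYP-D3(BJ)/def2-SVP in the gas phase that comes to 61.7 kcal/mol. Then comes a barrier in electronic energy above the separated molecules at M06-2X/def2-TZVP//B3LYP-D3(BJ)/def2-SVP in the gas phase that comes to 59.2 kcal/mol. The remaining single points yield a barrier in electronic energy above the separated molecules at ωB97M-V/def2-TZVP//B3LYP-D3(BJ)/def2-SVP in the gas phase that comes to 57.9 kcal/mol.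

How does each of these differ from the value at the geometry's own level? The levels are taken in the same order as above. Going from B3LYP-D3(BJ)/def2-SVP to B3LYP/def2-SVP//B3LYP-D3(BJ)/def2-SVP, in electronic energy in the gas phase, raises the barrier, counted from the separated molecules, by 4.3 kcal/mol.

And the second of the three? Going from B3LYP-D3(BJ)/def2-SVP to M06-2X/def2-TZVP//B3LYP-D3(BJ)/def2-SVP, in electronic energy in the gas phase, raises the barrier, counted from the separated molecules, by 1.8 kcal/mol.

And the third? Going from B3LYP-D3(BJ)/def2-SVP to ωB97M-V/def2-TZVP//B3LYP-D3(BJ)/def2-SVP, in electronic energy in the gas phase, moves the barrier, counted from the separated molecules, by 0.5 kcal/mol, which counts as about the same.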